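`C=[C:5]=[N:8]/[C:9](O)=[CH:7]\C`

A hydroxyl group sits on C9 and a methyl group on C7, at the two ends of a carbon-carbon double bond, while C5 carries a methylene end: `C=[C:5]=[N:8]/[C:9](O)=[CH:7]\C>>C=[C:5]1[N:8]=[C:9](O)[CH:7]1C`. The steps classed with this one are steps that start from one molecule, taken from a public data set and computed anew; they share one pattern of bonds with it: a carbon-carbon bond forms, a carbon-nitrogen single bond becomes a double bond, a carbon-carbon double bond becomes a single bond and a carbon-nitrogen double bond becomes a single bond. Membership goes by the changing bonds and by which of them share an atom, not by what else the molecule bears; the largest member has 10 non-hydrogen atoms. The reactant is an open chain with cumulated double bonds at C5, which is doubly bonded both to its methylene carbon and to N8. N8 bears no hydrogen and is tied by a single bond to C9, and C7 bears one hydrogen beside its methyl group. Read along the chain, the atoms in question run C5, N8, C9, C7, and the two carbons at its ends are the ones that must join. C7-C5 forms, C9-C7 drops to a single bond, C9-N8 rises to a double bond and N8-C5 drops to a single bond. The product holds a four-membered ring of C5, N8, C9 and C7, with C5 now bearing the exocyclic methylene and single bonds to N8 and C7, C7 a saturated carbon with hydrogen and methyl, and C9 the hydroxyl group beside its double bond to N8. Gas phase, electronic energies, barriers from the minimum at the reactant end of the path; the geometries come from B3LYP-D3(BJ)/def2-SVP. At B3LYP-D3(BJ)/def2-SVP this step's barrier is 35.5 kcal/mol, at ωB97M-V/def2-TZVP 34.1 kcal/mol: a move by -1.4 kcal/mol. That move has a median of -0.8 kcal/mol in its class (289 steps computed alike) and runs from -3.4 kcal/mol to +0.7 kcal/mol in eight of ten: this step lies inside that span. The class's median move, -0.8 kcal/mol, is smaller than the allowance, so it is the allowance that counts; take the barrier at B3LYP-D3(BJ)/def2-SVP of a next step computed alike and add the median of its class; the barrier at ωB97M-V/def2-TZVP should lie within 2.6 kcal/mol of that: of the steps counted, eight of ten or more bear that out. With nothing added this step's barriers at B3LYP-D3(BJ)/def2-SVP and at ωB97M-V/def2-TZVP lie 1.4 kcal/mol apart; adding the median gives 34.7 kcal/mol and leaves 0.6 kcal/mol: within the allowance. The 289 steps counted include this step.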